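Let us read this case off the drawing, as you would at the board. The reactant is `Nc1cncnn1`, a six-membered ring with three ring nitrogens, and with labels it is `N[c:2]1[n:7][n:1][cH:5][n:3][cH:8]1`. C2 carries the amino group and sits between N7 and C8. N7 is bonded to N1, N1 to C5, C5 to N3, and N3 to C8, which closes the ring. C5 and C8 each carry one hydrogen. The product is `N[C@@:2]1([N-:7][N+:1]#[CH:5])[N:3]=[CH:8]1`. What has to happen? C2-N3 forms across the ring, and N3-C5 breaks. C2, N3 and C8 then make a three-membered ring, while N7, N1 and C5 hang from C2 as an open arm, drawn with a negative formal charge on N7 and a positive one on N1. The reacting atoms form a ring of five atoms in the transition state.

What would you expect from the structures alone? A forecaster who saw no numbers reasoned that the ring's stabilization would be destroyed and that a small ring and a charge-separated arm would have to be paid for. The forecaster thought the amino group on C2 could help somewhat, but it thought that this help could not make up for the cost. It therefore expected a costly barrier. The forecaster pictured the new bond closing first to give a bicyclic arrangement, and it expected the cleavage only afterwards. The transition state should then lie toward the product side, and the path should fall into two parts through its single transition state.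

Now walk along the path. Two conventions come before anything else: what follows is electronic energy at B3LYP-D3(BJ)/def2-SVP in the gas phase wherever nothing else is named, with each barrier counted from the minimum at the reactant end of the path. Also, charges are IAO charges and bond orders are Wiberg bond orders in the IAO basis.

Where do the two bonds stand in the middle of the stretch? The calculation gives a point there: 51% into the stretch of the path in which the bonds change, the electronic energy at B3LYP-D3(BJ)/def2-SVP in the gas phase stands at 101.1 kcal/mol above the minimum at the reactant end of the path; C2-N3 is 1.69 Å long (bond order 0.64), N3-C5 is 1.75 Å long (0.69). Keep your eye on the same two distances as you go on toward the product end, and on the energy beside them. Near the end of the stretch, 97% into that stretch the energy stands at 102.3 kcal/mol; C2-N3 is 1.57 Å long (bond order 0.80), N3-C5 is 2.38 Å long (0.13).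

How high is the top of the path? The calculation gives a barrier of 105.8 kcal/mol in electronic energy above the minimum at the reactant end of the path at B3LYP-D3(BJ)/def2-SVP in the gas phase. On the same geometries, the second method gives a barrier of 105.5 kcal/mol in electronic energy above the minimum at the reactant end of the path at ωB97M-V/def2-TZVP//B3LYP-D3(BJ)/def2-SVP in the gas phase. On the height, the blind forecast of 78.0 kcal/mol for the barrier in electronic energy above the minimum at the reactant end of the path at B3LYP-D3(BJ)/def2-SVP in the gas phase came out 27.8 kcal/mol too low.

And where does the top lie? The calculation places it plainly: the transition state comes at 70% of the stretch of the path in which the bonds change. On its position, the blind forecast that the transition state would be late holds: judged by how far the bond changes have come, the transition state is late.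

Which of the two bonds moves when? You can follow each bond by its own marker: C2-N3 reaches half of its change at 29% of the stretch of the path in which the bonds change, and N3-C5 reaches half of its change at 52% of that stretch. On the sequence, the blind forecast that C2-N3 would change before N3-C5 along the path holds: along the path N3-C5 lags behind C2-N3.

That leaves the shape of the path as a whole, and here the forecast that the path would run in two stages does not hold: along the path the bonds change in one stage.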